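`N#CC[N:7]=[N+:4]=[N-:8].OC[C:1]#[CH:2]`

I start with the ring. Five atoms take part: N7, N4, N8, C1 and C2. Three of them come from the azide `N#CC[N:7]=[N+:4]=[N-:8]`, where N7 carries the cyanomethyl group, N4 sits in the middle with the formal positive charge, and N8 is the terminal nitrogen with the formal negative charge. The other two come from the alkyne `OC[C:1]#[CH:2]`. C1 bears the hydroxymethyl group. C2 bears only a hydrogen.

Now I pair the ends. In the product `N#CC[n:7]1[n:4][n:8][c:1](CO)[cH:2]1` the substituted nitrogen N7 is joined to C2. The terminal nitrogen N8 is joined to C1. I write it down: N7-C2 forms, and N8-C1 forms. Two bonds form and none breaks. The ring in the product has five members, a triazole, with the hydroxymethyl group on the carbon next to N8.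

What is left open? How high is the climb? Where on the path does the transition state lie? How do the two new bonds stand to each other there? And where do the atoms stand near each end of the path?

I need conventions. On energies: unless something else is named, an energy here is an electronic energy at B3LYP-D3(BJ)/def2-SVP in the gas phase, and a barrier is counted from the complex of the two partners. On bonding: by bond order is meant the Wiberg bond order in the IAO basis, by charge the IAO charge.

I begin at the reactant end. There I look at the two gaps between the azide ends and the alkyne carbons. The calculation finds that at 3% of the stretch of the path in which the bonds change the electronic energy at B3LYP-D3(BJ)/def2-SVP in the gas phase is 12.2 kcal/mol above the complex of the two partners, with N7-C2 at 2.47 Å (bond order 0.08), N8-C1 at 2.54 Å (0.07).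

Next I look for the top of the path. In the calculation, the transition state lies at 30% of the stretch of the path in which the bonds change. How far have the bond changes come at that place? Judged by how far the bond changes have come, the transition state is early. Which of the two new bonds has come further there? At the transition state, N8-C1 and N7-C2 are about equally far along.

Now the height itself. The saddle point stands for a barrier of 18.2 kcal/mol in electronic energy above the complex of the two partners at B3LYP-D3(BJ)/def2-SVP in the gas phase. A second energy on the same geometry yields a barrier of 22.0 kcal/mol in electronic energy above the complex of the two partners at ωB97M-V/def2-TZVP//B3LYP-D3(BJ)/def2-SVP in the gas phase.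

I move on past the top. Do the changes come in separate portions along the way? The computed answer is that along the path the bonds change in one stage. For each new bond I can mark a midpoint of its change. For the bond at the unsubstituted carbon, N7-C2 reaches half of its change at 57% of the stretch of the path in which the bonds change. For the bond at the substituted carbon, N8-C1 reaches half of its change at 54% of that stretch.

What remains is the product end. There I look at the same two contacts again, now as ring bonds of the triazole, and at the energy that goes with them. The computed path shows that at 97% of the stretch of the path in which the bonds change the electronic energy at B3LYP-D3(BJ)/def2-SVP in the gas phase is 52.0 kcal/mol below the complex of the two partners, with N7-C2 at 1.49 Å (bond order 1.14), N8-C1 at 1.40 Å (1.24).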